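`CO[B:8](OC)[CH2:6][C:9]#[C:3]c1ccccn1.[CH2:1]=[O:2]`

C3-C1 and B8-O2 have to form and C6-B8 has to break in the reaction as drawn, `CO[B:8](OC)[CH2:6][C:9]#[C:3]c1ccccn1.[CH2:1]=[O:2]>>CO[B:8](OC)[O:2][CH2:1][C:3](c1ccccn1)=[C:9]=[CH2:6]`. As drawn, from left to right, this step is a propargylboration of an aldehyde, in which the far end of the triple bond takes the carbonyl carbon over a ring of six.

One starting material is a boron compound. Its boron atom, B8, carries two methoxy groups and the methylene carbon C6. C6 is bonded to C9, and C9 is joined by a triple bond to C3. C3 carries a pyridine ring, attached through the ring carbon next to the ring nitrogen. The other starting material is formaldehyde, with a double bond between C1 and O2 and two hydrogens on C1.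

The right side holds one molecule, and every atom of both starting materials is in it. That product is an allene. Around B8 there are now three oxygens, the two of the methoxy groups and O2, and no carbon. O2 is bonded to C1, which has become a methylene carbon standing between O2 and C3. C3 had two neighbours on the left and has three on the right: the pyridine ring, C1 and C9. C3-C9 is triple in the boron compound and double in the product. C9-C6, a single bond on the left, rises to a double bond. O2-C1 drops to a single bond. C6 ends up as a methylene end with its two hydrogens and with C9 as its one carbon neighbour.

Reaction energies are differences between the separate, relaxed molecules of the two sides; both levels are run on one set of geometries, from B3LYP-D3(BJ)/def2-SVP; electronic energies in the gas phase are used throughout. At B3LYP-D3(BJ)/def2-SVP this step's reaction energy is -52.9 kcal/mol; at ωB97M-V/def2-TZVP it is -50.1 kcal/mol, a shift of +2.8 kcal/mol. In this class, with 34 steps counted, the median shift is +3.8 kcal/mol and eight of ten fall between +2.9 kcal/mol and +4.7 kcal/mol; this step, one of those counted, lies under that span. On a further step of the class, the estimate of the reaction energy at ωB97M-V/def2-TZVP is the value at B3LYP-D3(BJ)/def2-SVP plus 3.8 kcal/mol; 0.9 kcal/mol is the margin, that span's farthest reach from its median; what the margin covers is the shift's spread among the counted steps, not the error of either level. On this step: -52.9 kcal/mol plus 3.8 kcal/mol gives -49.1 kcal/mol, against -50.1 kcal/mol at ωB97M-V/def2-TZVP, 1.0 kcal/mol away, outside the margin.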